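As drawn, `[H]/[N:4]=[CH:7]/C.C/[CH:8]=[C:9](\C)N>>C[CH:7]1[NH:4][C:9](C)(N)[CH:8]1C` carries these groups on its reacting atoms: N4 bears one hydrogen, C7 bears a methyl group and a hydrogen, C8 bears a methyl group and a hydrogen, and C9 bears a methyl group and an amino group. A carbon-carbon bond forms, a carbon-nitrogen bond forms, a carbon-carbon double bond becomes a single bond and a carbon-nitrogen double bond becomes a single bond: this pattern the step shares with the other members of its class, steps that start from two molecules, all from a public data set, all recomputed at one level. For the class it counts which bonds change and which of them share an atom, nothing else in the molecules; no member has more than 10 non-hydrogen atoms.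

The molecule `[H]/[N:4]=[CH:7]/C` is an imine, with its double bond between N4 and C7. The molecule `C/[CH:8]=[C:9](\C)N` is an enamine, with its double bond between C8 and C9. The two molecules join crosswise, imine carbon to the alkene carbon that holds the hydrogen, and imine nitrogen to the alkene carbon that holds the amino group. C8-C7 forms as a new carbon-carbon bond. C9-N4 forms as a new carbon-nitrogen bond. C9-C8 drops to a single bond, and C7-N4 drops to a single bond. At the saddle point the reacting atoms form a ring of four atoms.

The product `C[CH:7]1[NH:4][C:9](C)(N)[CH:8]1C` is a saturated four-membered ring of three carbons and one nitrogen. Its new features are a ring nitrogen N4 bonded to two carbons and a hydrogen, a ring carbon C9 that bears two nitrogens and a methyl group, and a new link between the ring carbons C7 and C8, each with a methyl group and a hydrogen.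

Both barriers count from the separated molecules, at B3LYP-D3(BJ)/def2-SVP, with geometries and harmonic frequencies of that level, as ideal gases at 298.15 K and 1 atm each; in this class two molecules meet at the saddle point. To the electronic barrier are added the changes in zero-point energy and thermal enthalpy and the entropy term, which is minus the temperature times the change in entropy. In free energy the barrier of this step reads 61.4 kcal/mol, in electronic energy 47.2 kcal/mol: they differ by the correction, +14.2 kcal/mol. By itself the entropy term is +14.2 kcal/mol: two molecules that moved freely are one unit at the saddle point, and that motion is now vibration. Among 82 steps of this class the correction runs from +12.1 kcal/mol to +14.4 kcal/mol in four cases of five, with +13.4 kcal/mol as its median; the step told here lies inside that range. With 13.4 kcal/mol added, the electronic barrier met the barrier in free energy within 1.3 kcal/mol in at least four of five counted steps; the same serves for a further step of the class. Checked on this step itself: 60.6 kcal/mol from the rule, 61.4 kcal/mol from the calculation, a distance of 0.8 kcal/mol, inside the margin.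

How often such an estimate holds was counted on some computed cases of the class; for further cases it may hold less often.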